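I start with what is drawn. One partner is `[CH:8]#[N+:2][NH-:3]`. It is a chain of three heavy atoms. C8 at one end carries a hydrogen. N2 stands in the centre with a formal plus charge. N3 at the other end carries a hydrogen and a formal minus charge. C8-N2 is drawn as a triple bond.

The other partner is `COC(OC)[CH:9]=[C:5](C)C`. Its double bond joins C9 to C5. C5 carries two methyl groups and no hydrogen. C9 carries one hydrogen and a carbon that bears two methoxy groups. The two ends of this double bond are plainly different, and so are the two ends of the chain.

Two ends meet two ends. That gives two ways to pair them, and I write both down. One pairing is `[CH:8]#[N+:2][NH-:3].COC(OC)[CH:9]=[C:5](C)C>>COC(OC)[C@H:9]1[NH:3][N:2]=[CH:8][C:5]1(C)C`. Here C8-C5 forms and N3-C9 forms. This is the methyl-bearing carbon at carbon path, and its product is `COC(OC)[C@H]1NN=CC1(C)C`. The other pairing is `[CH:8]#[N+:2][NH-:3].COC(OC)[CH:9]=[C:5](C)C>>COC(OC)[C@H:9]1[CH:8]=[N:2][NH:3][C:5]1(C)C`. Here C8-C9 forms and N3-C5 forms. This is the methyl-bearing carbon at nitrogen path, and its product is `COC(OC)[C@H]1C=NNC1(C)C`.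

Each product is a ring of five atoms, built from the same C8, N2, N3, C9 and C5. In each, C5-C9 drops to a single bond. In each, C8-N2 is drawn double in the ring. The difference lies in which neighbour C5 gets: a carbon or a nitrogen.

Which pairing comes with the lower barrier? I cannot read that off a drawing. The forecaster reasoned from these structures alone. It thought that the alkene would act mainly as the donor. It reasoned that the two methyl groups would push density toward C9. It expected that the accepting orbital of the dipole would be largest at C8. The forecaster judged that the strongest contact should be C8 with C9. It argued that the methyl groups on C5 would trouble a bond from C8 and would trouble a slower bond from N3 less. The forecaster expected that the methyl-bearing carbon at nitrogen path would have the lower barrier, and it guessed a size for the gap.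

The setting, unless another is named: electronic energy, ωB97M-V/def2-TZVP//B3LYP-D3(BJ)/def2-SVP, the gas phase, with a barrier measured from the separated molecules. On the ordering of the two barriers, the blind forecast that the methyl-bearing carbon at nitrogen path would have the lower barrier holds: the barrier in electronic energy above the separated molecules at ωB97M-V/def2-TZVP//B3LYP-D3(BJ)/def2-SVP in the gas phase on the methyl-bearing carbon at nitrogen path, 7.7 kcal/mol, is lower than that on the methyl-bearing carbon at carbon path, 9.5 kcal/mol. The blind forecast of 4.0 kcal/mol for the gap by which the methyl-bearing carbon at nitrogen path would lie below the other, both barriers taken in electronic energy above the separated molecules at ωB97M-V/def2-TZVP//B3LYP-D3(BJ)/def2-SVP in the gas phase, came out 2.2 kcal/mol too large.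

Now I go inside each path. I need a yardstick for the new bonds: bond orders are Wiberg bond orders in the IAO basis, at B3LYP-D3(BJ)/def2-SVP.

I take the methyl-bearing carbon at carbon path. C8-C5 has covered 26% of the way to its product bond order at the transition state of the methyl-bearing carbon at carbon path, and N3-C9 has covered 23% of the way to its product bond order. Does one of the two bonds stand out here? At the transition state of the methyl-bearing carbon at carbon path, C8-C5 and N3-C9 are about equally far along.

Then the methyl-bearing carbon at nitrogen path. C8-C9 has covered 26% of the way to its product bond order at the transition state of the methyl-bearing carbon at nitrogen path, and N3-C5 has covered 20% of the way to its product bond order.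

Where do the two saddle points sit on their paths? The transition state is early in both paths.

Now I commit to a ranking. The methyl-bearing carbon at nitrogen path is favoured over the methyl-bearing carbon at carbon path, of the paths computed, and the barrier in electronic energy above the separated molecules at ωB97M-V/def2-TZVP//B3LYP-D3(BJ)/def2-SVP in the gas phase of the methyl-bearing carbon at carbon path lies 1.8 kcal/mol above that of the methyl-bearing carbon at nitrogen path.

What sets the two saddle points apart? I set the bond progress side by side. The mean share of their change in bond order that the two forming bonds have made at the transition state of the methyl-bearing carbon at nitrogen path, 23%, and that at the transition state of the methyl-bearing carbon at carbon path, 24%, are about the same. How evenly do the two new bonds advance on each path? The synchronicity at the transition state of the methyl-bearing carbon at nitrogen path, 0.86, is smaller than that at the transition state of the methyl-bearing carbon at carbon path, 0.93.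

And the products at the far end? The reaction energy in electronic energy between the separate, relaxed molecules of the two sides at ωB97M-V/def2-TZVP//B3LYP-D3(BJ)/def2-SVP in the gas phase on the methyl-bearing carbon at nitrogen path, -68.7 kcal/mol, and that on the methyl-bearing carbon at carbon path, -68.6 kcal/mol, are about the same.

One last pair of barriers remains. The barrier in electronic energy above the separated molecules at B3LYP-D3(BJ)/def2-SVP in the gas phase on the methyl-bearing carbon at carbon path, 6.3 kcal/mol, is higher than that on the methyl-bearing carbon at nitrogen path, 4.2 kcal/mol.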